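On the left of `C[CH3:6].[H]/N=[C:3](/C)[O:9]C>>C[OH:9].[H]/N=[C:3](/C)[CH2:6]C`, C6 is a carbon of ethane, carrying three hydrogens, H6 among them, and the other methyl group, while C3 is the central carbon of methyl acetimidate, bearing a methyl group, the methoxy oxygen O9 and a double bond to a nitrogen that carries one hydrogen. The steps classed with this one are steps that start from two molecules, taken from a public data set and computed anew; they share one pattern of bonds with it: a carbon-carbon bond forms, a hydrogen-oxygen bond forms, a carbon-hydrogen bond breaks and a carbon-oxygen bond breaks. For the class it counts which bonds change and which of them share an atom, nothing else in the molecules; no member has more than 10 non-hydrogen atoms. Ethane holds single bonds alone and has no heteroatom. The partner has three kinds of neighbour at C3: carbon, oxygen and nitrogen. O9 stands between C3 and a methyl group and has no hydrogen of its own. H6 passes from C6 to O9: C6-H6 breaks and O9-H6 forms. C6 takes the place that O9 held on C3: C3-O9 breaks and C3-C6 forms. At the saddle point the reacting atoms form a ring of four atoms, running C3, O9, H6, C6. New in the products are methanol, in which O9 bears the former H6 and its methyl group, and an imine, in which C3 bears an ethyl group, with C6 now a methylene carbon, in place of the methoxy group. Geometries from B3LYP-D3(BJ)/def2-SVP; on them electronic energies in the gas phase, barriers from the separated molecules. The barrier of this step: 81.6 kcal/mol at B3LYP-D3(BJ)/def2-SVP; 88.0 kcal/mol at ωB97M-V/def2-TZVP; the move, +6.4 kcal/mol. In its class, 72 steps computed alike, the same change comes to +6.3 kcal/mol in the median and to between +4.5 kcal/mol and +8.4 kcal/mol in eight of ten: this step lies inside that span. The barrier at ωB97M-V/def2-TZVP of a next step computed alike is estimated by its barrier at B3LYP-D3(BJ)/def2-SVP with the class's median added, give or take 2.1 kcal/mol: the sum lay that near in eight of ten or more of the steps counted. This step's own barriers, 81.6 kcal/mol at B3LYP-D3(BJ)/def2-SVP and 88.0 kcal/mol at ωB97M-V/def2-TZVP, differ by 6.4 kcal/mol; adding the median gives 87.9 kcal/mol and leaves 0.1 kcal/mol: within the allowance. The 72 steps counted include this step.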